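Start with what the drawing alone can vouch for. The reactant `[H]/N=[C:8](/[NH2:2])[CH2:5][C:7]#N` has a central carbon, C8, that carries three things: an imine nitrogen with its hydrogen, the amino group N2, and the methylene C5. C5 in turn holds the cyano carbon C7, which is triply bonded to its own nitrogen. So N2 and C7 are each one atom away from the C5-C8 link, on opposite ends of it.

The products are `N=[C:8]=[CH2:5]` and `N#[C:7][NH2:2]`. In the second of them the amino nitrogen sits on the cyano carbon. Reading the two sides against each other, N2-C7 forms, C5-C7 breaks and C8-N2 breaks, while C5-C8 rises to a double bond. The reacting atoms N2, C7, C5 and C8 form a ring of four atoms at the transition state.

That much is bookkeeping. What has to be known beyond it? How high does the energy stand along the way, and how high is the top? Where on the path does the top lie? Do the two breaking bonds and the new one change as one event, or does one of them trail?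

Two conventions are needed to read any answer. On energies, the level is B3LYP-D3(BJ)/def2-SVP in the gas phase and the energies are given in electronic energy, unless something else is named; a barrier is counted from the minimum at the reactant end of the path. On bonding, by bond order is meant the Wiberg bond order in the IAO basis.

Now walk the path from the reactant end. The thing to look at is the gap between the amino nitrogen and the cyano carbon, and beside it the two bonds that are to go: at 26% of the stretch of the path in which the bonds change the electronic energy at B3LYP-D3(BJ)/def2-SVP in the gas phase is 70.7 kcal/mol above the minimum at the reactant end of the path, with N2-C7 at 1.71 Å (bond order 0.46), C5-C7 at 1.72 Å (0.85), C8-N2 at 1.47 Å (0.92).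

Where, then, is the summit? In the calculation, the transition state comes at 50% of the stretch of the path in which the bonds change. Its height is the next thing a sceptic asks for, and the path itself has a barrier in electronic energy above the minimum at the reactant end of the path at B3LYP-D3(BJ)/def2-SVP in the gas phase that comes to 89.5 kcal/mol. Does a single method deserve trust on such a figure? A second energy on the same geometry yields a barrier in electronic energy above the minimum at the reactant end of the path at ωB97M-V/def2-TZVP//B3LYP-D3(BJ)/def2-SVP in the gas phase that comes to 93.1 kcal/mol.

The question of sequence remains. The bond from the central carbon to the amino nitrogen is the one to compare with the new bond, and the computed bond orders say that along the path C8-N2 lags behind N2-C7. Set against the methylene-cyano bond, along the path C8-N2 lags behind C5-C7.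

What is left to check is the far end of the stretch, where the cyano carbon has left the methylene and the remaining link of the amino nitrogen to C8 deserves a look: at 100% of the stretch of the path in which the bonds change the electronic energy at B3LYP-D3(BJ)/def2-SVP in the gas phase is 60.3 kcal/mol above the minimum at the reactant end of the path, with N2-C7 at 1.33 Å (bond order 1.19), C5-C7 at 2.95 Å (0.00), C8-N2 at 2.12 Å (0.14).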